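Bonds to make and break in `Fc1ccccc1[N+:4]([BH3-:6])=[CH2:3]>>Fc1ccccc1[N:4]([BH2:6])[CH3:3]`: H6-C3 is the new one, B6-H6 the one that is lost. As drawn, from left to right, this step is a hydride shift from boron to carbon in the Lewis adduct of a borane and an imine. The step starts from the Lewis adduct of the borane and the imine, and the B-N bond stays; the saddle point and the path are computed here for that adduct alone, in the gas phase.

Left side, `[BH3-:6][N+:4](=[CH2:3])c1ccccc1F`: one molecule with two formal charges on neighbouring atoms, positive on N4 and negative on B6. N4 and C3 are joined by a double bond, and C3 is a methylene end with two hydrogens. B6 is a boron with three hydrogens, H6 among them. The aryl group on N4 is a benzene ring with fluorine ortho to that nitrogen.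

Right side, `[BH2:6][N:4]([CH3:3])c1ccccc1F`: again one molecule, this time with no formal charges at all. The former H6 now stands on C3, and C3 carries three hydrogens, a methyl group. C3-N4 drops to a single bond. B6 and C3 are both attached to N4, and H6 passes between these two atoms, from boron to carbon. Counting the double bond twice, N4 has four bonds on the left and three on the right. B6 also has four bonds on the left and three on the right, two of those three to hydrogen.

In this class one molecule becomes another; the two reaction energies told here are taken between the reactant and the product, each at its lowest located minimum, as the product side's energy less the reactant side's; the level is B3LYP-D3(BJ)/def2-SVP in the gas phase, for geometries and harmonic frequencies too. This step's reaction energy is -32.7 kcal/mol in electronic energy and -30.9 kcal/mol with zero-point energy: a correction of +1.8 kcal/mol. Every vibration keeps some energy even at absolute zero, its zero-point energy; as many molecules leave as entered, and what changes is how stiff the vibrations are. Taking every class together, over 14,077 computed steps in which one molecule becomes another, none larger than 26 non-hydrogen atoms, the corrections have their median at 0.0 kcal/mol; -0.9 kcal/mol to +1.8 kcal/mol holds four in five; for a step whose class is not counted, that gives: the electronic reaction energy as it stands, margin 1.8 kcal/mol. +1.8 kcal/mol is the median correction of 90 counted steps of this one class; four in five of them lie from +1.1 kcal/mol to +2.8 kcal/mol; the step told here stands inside that range. The class's rule gives a further step's reaction energy with zero-point energy as its electronic reaction energy plus 1.8 kcal/mol, give or take 1.0 kcal/mol, that range's farthest reach from its median; it is the correction's spread that the margin measures: how accurate the reaction energy is at this level is another matter. On this step the coarser rule adds nothing: -32.7 kcal/mol against -30.9 kcal/mol computed, 1.8 kcal/mol apart, inside the coarser rule's margin of 1.8 kcal/mol. The class's rule on this step: -32.7 kcal/mol plus 1.8 kcal/mol gives -30.9 kcal/mol, which is the computed value to the tenth; on this step the class's rule is the closer of the two.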